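What does this step do to its atoms, and what margin do I keep on a further step of its kind?

Here is the step as drawn: `C[C:3](=O)[O:5]N[C:4](N)=[O:1]>>C[C:3](=O)[O:1][C:4]1(N)N[O:5]1`. This step is classed by the bonds that change in it: two carbon-oxygen bonds form, a carbon-oxygen bond breaks and a carbon-oxygen double bond becomes a single bond; the other members are steps that start from one molecule, taken from two public data sets and computed anew, that share this pattern. The sorting looks at the changing bonds and at which of them share an atom, at nothing beyond in the molecule; the members hold up to 10 non-hydrogen atoms.

Begin with the groups on the reacting atoms. The reactant is a urea with an acetoxy group on one nitrogen. C3 is the carbonyl carbon of the acetyl group: it bears a methyl group and a carbonyl oxygen, and its third bond runs to O5. O5 is the ester oxygen, and its other bond runs to a nitrogen that carries one hydrogen. That nitrogen is bonded to C4, the carbonyl carbon of the urea, which holds O1 as its carbonyl oxygen and an amino group as its third substituent.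

Now the changes. C3-O5 breaks and C3-O1 forms, which puts the acetyl group on O1. C4-O5 forms, and C4-O1 drops to a single bond. At the saddle point, C3, O5, C4 and O1 form a ring of four atoms.

New in the product is a ring of three atoms: C4, the nitrogen and O5. C4 now bears the acetoxy group through O1, the amino group and its two ring neighbours.

One level throughout, B3LYP-D3(BJ)/def2-SVP, gas phase, geometries and harmonic frequencies included; in this class one molecule passes through the saddle point; each barrier is taken from the minimum at the reactant end of the path. At absolute zero the vibrations still hold energy, the zero-point energy; its change up to the saddle point corrects the electronic barrier. This step's barrier goes from 63.0 kcal/mol in electronic energy to 61.6 kcal/mol with zero-point energy: by -1.4 kcal/mol. Over 65 counted steps of the class: a median correction of -1.8 kcal/mol, -3.2 kcal/mol to -1.1 kcal/mol for four in five; this step's correction lies inside that range. For a further step of the class: its electronic barrier less 1.8 kcal/mol, margin 1.4 kcal/mol: enough in at least four of five counted steps. For this step the median correction gives 61.2 kcal/mol, the computed barrier 61.6 kcal/mol: a gap of 0.4 kcal/mol, inside the margin.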